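Two carbon substituents stand on the ring in `CC[C:4]1=[CH:7][CH2:2][S:3](=O)(=O)[C@@H:9]1c1ccccc1>>CC/[C:4]([CH:7]=[CH2:2])=[CH:9]/c1ccccc1.O=[S:3]=O`: an ethyl group on C4 and a phenyl group on the neighbouring atom C9. As drawn, from left to right, this step is a cheletropic loss of sulfur dioxide from a 3-sulfolene to a diene. The reactant is a five-membered ring of four carbons and one sulfur, closed through C4, C7, C2, S3 and C9. S3 is the sulfonyl sulfur: it carries two oxygen atoms and is bonded to two ring carbons, C2 and C9. C2 is a methylene carbon with two hydrogens and no substituent. C9 carries one hydrogen beside the phenyl group, and it is the one stereocentre of the reactant, drawn with a defined configuration. C7 carries one hydrogen and is joined to C4 by the double bond of the ring. C4 carries the ethyl group and bears no hydrogen. The two carbons bonded to sulfur therefore differ as drawn: one is a bare methylene, and the other bears the phenyl group. Two bonds break, C2-S3 and C9-S3, and S3 departs with its two oxygen atoms as sulfur dioxide. Along the carbon chain, C2-C7 rises to a double bond, C4-C9 rises to a double bond, and C7-C4 drops to a single bond. The organic product is an open-chain diene with C2 as a methylene end. C9 is no longer a stereocentre, and the C4-C9 double bond is drawn with the ethyl and phenyl groups on opposite sides. Geometries from B3LYP-D3(BJ)/def2-SVP; on them electronic energies in the gas phase, barriers from the reactant at its lowest located minimum. Between B3LYP-D3(BJ)/def2-SVP and B3LYP-D3(BJ)/def2-TZVP this step's barrier moves by +5.8 kcal/mol: from 20.7 kcal/mol to 26.5 kcal/mol. That move has a median of +5.2 kcal/mol in its class (477 steps computed alike) and runs from +3.7 kcal/mol to +6.3 kcal/mol in eight of ten: this step lies inside that span. Add the class's median to a barrier at B3LYP-D3(BJ)/def2-SVP: in eight of ten or more of these steps the sum lay within 1.5 kcal/mol of the barrier at B3LYP-D3(BJ)/def2-TZVP; on a next step of the class allow for as much. For this step the sum is 25.9 kcal/mol and the barrier at B3LYP-D3(BJ)/def2-TZVP 26.5 kcal/mol: 0.6 kcal/mol apart, within the allowance. On the same geometries the more reliable ωB97M-V/def2-TZVP gives this step a barrier of 36.4 kcal/mol.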